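Which bonds does the step `Clc1ccc(-[c:1]2ccc[c:4]([O:8][CH2:5][CH:9]=[CH2:2])[cH:3]2)cc1>>Clc1ccc([C:1]2=CC=C[C:4](=[O:8])[C@H:3]2[CH2:2][CH:9]=[CH2:5])cc1` make and break, and what stands at the reacting atoms on each side?

C3-C2 has to be made and O8-C5 has to be broken. As drawn, from left to right, this step is a Claisen-type [3,3]-sigmatropic rearrangement of an allyl vinyl or allyl aryl ether, sulfide or amine.

The molecule on the left is an allyl aryl ether. Its benzene ring carries O8 on C4 and a para-chlorophenyl group on C1, and C3 is the ring carbon between these two, bearing one hydrogen. O8 links C4 to the allyl chain, which runs from the methylene carbon C5 through C9, bearing one hydrogen, to the terminal methylene carbon C2.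

The molecule on the right is a cyclohexadienone, an isomer of the ether with a six-membered carbon ring. C4 is its ketone carbon, with O8 as the ketone oxygen. C3 has four single bonds, to C1, C4, C2 and its hydrogen, and it is the one stereocentre drawn. The allyl chain hangs on the ring through C2, and C5 is now its terminal methylene carbon. C1 bears the para-chlorophenyl group and has a double bond to its unlabelled ring neighbour, and the second ring double bond joins the other two unlabelled carbons.

C4-O8 rises to a double bond. C5-C9 rises to a double bond, and C9-C2 drops to a single bond. C3-C4 drops to a single bond, and C1-C3 drops to a single bond.

The comparison is of electronic energies in the gas phase; the geometries come from B3LYP-D3(BJ)/def2-SVP and stay the same at both levels; reaction energies are differences between the reactant and the product, each at its lowest located minimum. This step's reaction energy is 12.1 kcal/mol at M06-2X/def2-TZVP and 8.7 kcal/mol at ωB97M-V/def2-TZVP: the reaction energy shifts by -3.4 kcal/mol. Among the 2,197 steps counted for this class, the median shift is -2.6 kcal/mol, with eight of ten between -3.4 kcal/mol and -1.4 kcal/mol; this step is among those counted and lies at the lower end of that span. For a further step of this class, the reaction energy at ωB97M-V/def2-TZVP is estimated as the one at M06-2X/def2-TZVP less 2.6 kcal/mol, give or take 1.2 kcal/mol (how far that span reaches from its median); the margin tells how well the one level can stand in for the other in this class, not how accurate either is. Worked on this step, 12.1 kcal/mol less 2.6 kcal/mol makes 9.5 kcal/mol; the value computed at ωB97M-V/def2-TZVP is 8.7 kcal/mol, 0.8 kcal/mol away, inside the margin.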